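`C[C:1]1=[C:6](c2ccc(Br)cc2)[CH2:7][S:2](=O)(=O)[CH2:5]1`

Which bonds change when this sulfur ring comes apart, and how high is the climb?

Let us take it slowly and begin with the drawing. The ring has five atoms. A methyl group sits on C1 and a bromophenyl group, its bromine para to the ring, sits on C6. These two carbons share the ring's double bond. Next to C1 stands the methylene carbon C5, and next to C6 stands the methylene carbon C7. Both methylene carbons are bonded to S2, which carries two oxygens. So the sulfur lies opposite the double bond, with a different substituent on each side of the ring.

Here is the step as drawn: `C[C:1]1=[C:6](c2ccc(Br)cc2)[CH2:7][S:2](=O)(=O)[CH2:5]1>>C[C:1]([C:6](c1ccc(Br)cc1)=[CH2:7])=[CH2:5].O=[S:2]=O`.

As drawn, from left to right, this step is a cheletropic loss of sulfur dioxide from a 3-sulfolene to a diene.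

Now compare the two sides of the arrow, bond by bond. C7-S2 breaks, and C5-S2 breaks as well. C7-C6 rises to a double bond. C1-C5 rises to a double bond too. C6-C1 drops to a single bond. On the right you have a chain of four carbons still bearing the methyl and bromophenyl groups, and a separate molecule made of the sulfur and its two oxygens.

Before any number arrives, try reasoning from the drawing alone, as a forecaster did. What would one expect? The forecaster reasoned that the electrons would shift around the ring in one cyclic movement. That should give a single stage through one transition state, with no intermediate. The forecaster also reasoned, mistakenly, that the bromophenyl group on C6 could delocalize radical or charge character as C7-S2 lengthened; in fact C6 would be the middle carbon of that allyl unit, and such character would lie on its ends, C7 and C1. It judged the methyl group on C1 a weaker stabilizer. It therefore expected C7-S2 to run ahead of C5-S2 along the path. The transition state should sit roughly midway, with both carbon-sulfur bonds stretched and the diene still unfinished. The forecaster expected a barrier typical of this ring type, with mild help from the aryl group.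

Now we can walk along the path itself, and two conventions come with us. The bond orders are of Wiberg's kind, in the IAO basis. Barriers are counted from the minimum at the reactant end of the path; unless something else is named they are given in electronic energy, in the gas phase, at B3LYP-D3(BJ)/def2-SVP. Positions on the path are counted within the stretch where the bonds change.

Where on that stretch does the transition state lie? The transition state comes at 51% of the stretch of the path in which the bonds change. The two carbon-sulfur bonds are the things to watch around there, so note both their lengths and both their bond orders. 50% into the stretch of the path in which the bonds change, the electronic energy at B3LYP-D3(BJ)/def2-SVP in the gas phase stands at 20.5 kcal/mol above the minimum at the reactant end of the path; C7-S2 is 2.16 Å long (bond order 0.44), C5-S2 is 2.42 Å long (0.30). The blind forecast that the transition state would be central holds: judged by how far the bond changes have come, the transition state is central.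

How high is that saddle? The calculation gives it a barrier of 20.4 kcal/mol in electronic energy above the minimum at the reactant end of the path at B3LYP-D3(BJ)/def2-SVP in the gas phase. Beside it stands a barrier of 35.0 kcal/mol in electronic energy above the minimum at the reactant end of the path at ωB97M-V/def2-TZVP//B3LYP-D3(BJ)/def2-SVP in the gas phase. On the height, the blind forecast of 31.0 kcal/mol for the barrier in electronic energy above the minimum at the reactant end of the path at B3LYP-D3(BJ)/def2-SVP in the gas phase was 10.6 kcal/mol too high.

And do the two carbon-sulfur bonds break together or one after the other? Here it helps to give each bond its own mark on the path. C7-S2 reaches half of its change at 54% of the stretch of the path in which the bonds change; C5-S2 reaches half of its change at 43% of that stretch. The blind forecast that C7-S2 would change before C5-S2 along the path has the numbers leaning against it: they put C5-S2 ahead, though not by enough on every measure for a firm call. As for the shape of the path, the forecast that the path would run in one stage holds: along the path the bonds change in one stage.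

Now go on past the saddle and look at the same two bonds once more, setting their lengths and bond orders against the ones you noted at the middle of the stretch. 99% into the stretch of the path in which the bonds change, the electronic energy at B3LYP-D3(BJ)/def2-SVP in the gas phase stands at 9.8 kcal/mol above the minimum at the reactant end of the path; C7-S2 is 2.71 Å long (bond order 0.09), C5-S2 is 2.91 Å long (0.05). The point at 99% of that stretch is not the path's end: its energy stands 8.9 kcal/mol above the minimum at the product end of the path. The whole step has a 0.9 kcal/mol reaction energy in electronic energy between the minima at the two ends of the path at B3LYP-D3(BJ)/def2-SVP in the gas phase. The def2-SVP basis is too small for the bonds of oxidised sulfur. For steps of this kind the more reliable ωB97M-V/def2-TZVP puts the reaction energy about 13 kcal/mol higher than B3LYP-D3(BJ)/def2-SVP does, which would make it about +14 kcal/mol for this step.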